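What sits on the reacting atoms? The reaction as drawn is `C/[CH:7]=[CH:5]/[CH:1]=[O:2].CS/[CH:9]=[CH:4]/C>>CS[C@H:9]1[O:2][CH:1]=[CH:5][C@@H:7](C)[C@@H:4]1C`. In the first partner, C7 carries a methyl group, C1 carries the carbonyl oxygen O2, and C5 stands between them bearing hydrogen. In the second partner, C9 carries the methylthio group and C4 carries a methyl group.

Which bonds change? C7-C4 and O2-C9 are the two new bonds. C5-C1 rises to a double bond, while C7-C5, C1-O2 and C4-C9 each drop to a single bond. The product is a six-membered ring holding one oxygen atom.

As drawn, from left to right, this step is a hetero-Diels-Alder reaction of a heterodiene with an alkene. The donor group on the alkene sits under the heterodiene's two inner atoms, and the group on the alkene's other carbon points away from them.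

How high should the climb be? The forecaster reasoned that sulfur would feed electrons into the alkene and that the carbonyl would leave the heterodiene short of them. It reasoned that the methyl groups on both partners would raise the barrier slightly.

What should the step release? The forecaster reasoned that two pi bonds would be traded for two sigma bonds, and that one of them would be a strong carbon-oxygen bond. That should make the step clearly downhill. The forecaster expected the lost conjugation of the carbonyl to limit the gain, and it expected the two adjacent methyl groups in the ring to limit it as well.

Now to the numbers. For all that comes next, the level is ωB97M-V/def2-TZVP//B3LYP-D3(BJ)/def2-SVP in the gas phase, the energies are given in electronic energy and a barrier is counted from the separated molecules, unless something else is named. The climb comes out as a 19.0 kcal/mol barrier at ωB97M-V/def2-TZVP//B3LYP-D3(BJ)/def2-SVP in the gas phase, in electronic energy, above the separated molecules. The blind forecast of 23.0 kcal/mol for the barrier in electronic energy above the separated molecules at ωB97M-V/def2-TZVP//B3LYP-D3(BJ)/def2-SVP in the gas phase proved 4.0 kcal/mol too high.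

Does the kind of energy matter? Zero-point energy is the vibrational energy that a molecule keeps even in its lowest state. Once it is included, the calculation has a 21.4 kcal/mol barrier at ωB97M-V/def2-TZVP//B3LYP-D3(BJ)/def2-SVP in the gas phase, in electronic energy with zero-point energy, above the separated molecules. Enthalpy brings a 20.2 kcal/mol barrier at ωB97M-V/def2-TZVP//B3LYP-D3(BJ)/def2-SVP in the gas phase, in enthalpy, above the separated molecules. Free energy brings a 35.7 kcal/mol barrier at ωB97M-V/def2-TZVP//B3LYP-D3(BJ)/def2-SVP in the gas phase, in free energy (harmonic, 1 atm), above the separated molecules. Treating the low modes after Grimme yields a 35.7 kcal/mol barrier at ωB97M-V/def2-TZVP//B3LYP-D3(BJ)/def2-SVP in the gas phase, in free energy (low modes after Grimme, 1 atm), above the separated molecules. A change of standard state gives a 33.8 kcal/mol barrier at ωB97M-V/def2-TZVP//B3LYP-D3(BJ)/def2-SVP in the gas phase, in free energy (harmonic, 1 M), above the separated molecules. With the low modes after Grimme on that standard state, the figure is a 33.8 kcal/mol barrier at ωB97M-V/def2-TZVP//B3LYP-D3(BJ)/def2-SVP in the gas phase, in free energy (low modes after Grimme, 1 M), above the separated molecules.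

From where is the climb counted? Everything so far starts at the separated molecules. The two partners also form a complex, and that complex is a starting point of its own. From it the calculation reaches a 23.8 kcal/mol barrier at ωB97M-V/def2-TZVP//B3LYP-D3(BJ)/def2-SVP in the gas phase, in electronic energy, above the complex of the two partners. In free energy the same start brings a 28.2 kcal/mol barrier at ωB97M-V/def2-TZVP//B3LYP-D3(BJ)/def2-SVP in the gas phase, in free energy (harmonic, 1 M), above the complex of the two partners.

Where does the step lead? The path ends with a reaction energy of -22.7 kcal/mol at ωB97M-V/def2-TZVP//B3LYP-D3(BJ)/def2-SVP in the gas phase, in electronic energy, between the minima at the two ends of the path. The geometry method gives a reaction energy of -18.3 kcal/mol at B3LYP-D3(BJ)/def2-SVP in the gas phase, in electronic energy, between the minima at the two ends of the path. The overall step comes to a reaction energy of -27.2 kcal/mol at ωB97M-V/def2-TZVP//B3LYP-D3(BJ)/def2-SVP in the gas phase, in electronic energy, between the separate, relaxed molecules of the two sides. The blind forecast of -21.0 kcal/mol for the reaction energy in electronic energy between the separate, relaxed molecules of the two sides at ωB97M-V/def2-TZVP//B3LYP-D3(BJ)/def2-SVP in the gas phase proved 6.2 kcal/mol too high.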